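Which groups sit on the reacting atoms as drawn? Two chlorine atoms sit on one carbon, and an acetal carbon sits on one end of a carbon-carbon triple bond: `[Cl:9][C:3][Cl:5].COC(OC)[C:2]#[CH:8]>>COC(OC)[C:2]1=[CH:8][C@:3]1([Cl:9])[Cl:5]`. As drawn, from left to right, this step is an addition of a singlet carbene to an alkyne (a cyclopropene forms).

What is each molecule? The carbene is dichlorocarbene, `[Cl:9][C:3][Cl:5]`. Its carbon, C3, has two bonds, to Cl9 and to Cl5, and no formal charge is drawn on it. The alkyne is `COC(OC)[C:2]#[CH:8]`, with its triple bond between C2 and C8. C8 is the terminal carbon and carries one hydrogen. C2 carries the acetal carbon, which bears one hydrogen and two methoxy groups. That acetal carbon has no label, and none of its bonds changes.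

How do the two ends of the triple bond differ? One bears a hydrogen and the other bears a carbon group, so the alkyne is unsymmetrical. C3 is joined to both ends in the product, so one ring can be drawn from these partners.

Which bonds change? C3-C8 and C3-C2 form, both from the carbene carbon. C8-C2 drops to a double bond. Every atom of both reactants stays in the product, and no bond breaks as drawn.

What is new in the product? `COC(OC)[C:2]1=[CH:8][C@:3]1([Cl:9])[Cl:5]` has a three-membered ring of C2, C3 and C8, with its double bond between C2 and C8. C3 now bears the two chlorines and its two ring bonds.

The geometries come from B3LYP-D3(BJ)/def2-SVP; the barriers, electronic energies in the gas phase, count from the complex of the two partners. Counted from the separated molecules this step's barrier at M06-2X/def2-TZVP is 1.0 kcal/mol: the two first bind to a complex 3.9 kcal/mol below them, and it is from that complex that the climb to the saddle point starts; so the barriers here count from it.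

Between M06-2X/def2-TZVP and ωB97M-V/def2-TZVP this step's barrier moves by +0.6 kcal/mol: from 4.9 kcal/mol to 5.5 kcal/mol. Among the 111 steps of its class computed alike the median move is +0.9 kcal/mol; between +0.4 kcal/mol and +1.6 kcal/mol lie eight of ten: this step lies inside that span. A next step of this class computed alike: its barrier at M06-2X/def2-TZVP plus the class's median, give or take 0.7 kcal/mol, is what to expect at ωB97M-V/def2-TZVP: it held in eight of ten or more of these steps. For this step too the sum came within the allowance: 5.8 kcal/mol, 0.3 kcal/mol from its barrier at ωB97M-V/def2-TZVP; with nothing added the two barriers lie 0.6 kcal/mol apart; this step is itself among the 111 steps counted.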